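The forecaster saw the two structures, the bonds that change, the level and the medium. It saw no number of the calculation: no energy, no length, no bond order. Drawn out, the step is `C=C[N:2]=[N+:4]=[N-:3].C/[CH:1]=[CH:5]/[N+](=O)[O-]>>C=C[N:2]1[N:4]=[N:3][C@H:5]([N+](=O)[O-])[C@H:1]1C`. As drawn, from left to right, this step is a 1,3-dipolar cycloaddition of an azide to an alkene. Partner A is `C=C[N:2]=[N+:4]=[N-:3]`, which bears N2, N3 and N4, and partner B is `C/[CH:1]=[CH:5]/[N+](=O)[O-]`, which bears C1 and C5.

What changes in the drawing? N2 carries the vinyl group, and C1 carries the methyl group. N3 is the terminal nitrogen of the azide chain, and C5 carries the nitro group. Two bonds form, N2-C1 and N3-C5. C1-C5 and N2-N4 each drop to a single bond. The product holds a five-membered ring.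

What might the structures alone say about the two new bonds? The forecaster reasoned that the nitro group on C5 would leave the alkene electron-poor. It reasoned that N2 would be the more nucleophilic end of the azide and that it would attack C1. The forecaster expected N2-C1 to be the more advanced bond at the saddle point. It expected N3-C5 to stay the longer of the two, since the terminal nitrogen should be less nucleophilic and the nitro group on C5 should stabilise developing negative charge.

And the barrier? The forecaster thought the nitro group would lower it against that of an unactivated alkene. It reasoned that the methyl group on C1 should raise it slightly and that the vinyl group on N2 would have to give up part of its conjugation. The forecaster concluded with a single figure for the climb above the complex of the two partners.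

What of the look of the transition state? The forecaster judged it to be early, since both forming bonds should still be long and the alkene should be only mildly pyramidalised.

How long are the forming bonds at the saddle point? The optimised structure has N2-C1 at 2.06 Å at the transition state. The forecast of 2.10 Å for N2-C1 is 0.04 Å longer than the calculated value and counts as a hit. The other forming bond comes in with N3-C5 at 2.21 Å. The forecast of 2.30 Å for N3-C5 is 0.09 Å longer than the calculated value and counts as a hit. The finished ring supplies the scale, with N2-C1 at 1.47 Å at the product end of the path and N3-C5 at 1.48 Å.

How far have the bonds come in electronic terms? Here the charges are IAO charges and the bond orders are of Wiberg's kind, in the IAO basis, at B3LYP-D3(BJ)/def2-SVP. The bond order of N2-C1 at the transition state, 0.37, and that of N3-C5, 0.32, are about the same. Counted against the product, N2-C1 has covered 39% of the way to its product bond order at the transition state, and N3-C5 has covered 32% of the way to its product bond order. On average the two forming bonds stand at 35% of their change in bond order. Inside the partners, the same structure has C1-C5 with a bond order of 1.46 and N4-N3 with a bond order of 2.14. In the calculation, along the path the bonds change in one stage. The blind forecast that the transition state would be early holds: the transition state is early.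

Which way does charge go between the partners? Between the frontier orbitals, the gap from the HOMO of partner B to the LUMO of partner A at B3LYP-D3(BJ)/def2-SVP, 6.8 eV, is larger than the gap from the HOMO of partner A to the LUMO of partner B at B3LYP-D3(BJ)/def2-SVP, 4.2 eV. Partner A has given up 0.03 e of charge at the transition state, and partner B has taken up 0.03 e of charge at the transition state.

What does it cost to bring the partners into this shape? For the energies, unless something else is named, an energy here is an electronic energy at ωB97M-V/def2-TZVP on geometries from B3LYP-D3(BJ)/def2-SVP in the gas phase and a barrier is counted from the complex of the two partners. Bending each molecule into its saddle-point form has a price: the electronic distortion energy of partner B at B3LYP-D3(BJ)/def2-SVP in the gas phase, 8.8 kcal/mol, is smaller than that of partner A, 19.9 kcal/mol. Against this stands an electronic interaction energy of -16.2 kcal/mol between the two distorted partners at the transition state at B3LYP-D3(BJ)/def2-SVP in the gas phase.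

Where does the step end, and how high is the pass on the way? The path closes with a reaction energy of -22.5 kcal/mol between the minima at the two ends of the path, in electronic energy at ωB97M-V/def2-TZVP//B3LYP-D3(BJ)/def2-SVP in the gas phase. For the pass itself, on the geometries optimised at B3LYP-D3(BJ)/def2-SVP, the saddle point's and those of the minima on both sides, the barrier in electronic energy above the complex of the two partners in the gas phase comes to 19.1 kcal/mol at B3LYP-D3(BJ)/def2-SVP, 22.9 kcal/mol at M06-2X/6-311+G(d,p), 22.2 kcal/mol at ωB97X-D/def2-SVP, 24.5 kcal/mol at ωB97X-D/def2-TZVP and 22.8 kcal/mol at ωB97M-V/def2-TZVP. The blind forecast of 17.0 kcal/mol for the barrier in electronic energy above the complex of the two partners at ωB97M-V/def2-TZVP//B3LYP-D3(BJ)/def2-SVP in the gas phase lies 5.8 kcal/mol under the calculated value.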